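`C[N+:4](=[CH2:9])[N-:5]C(=O)C(F)(F)F.Fc1cccc([C:2]#[CH:6])c1>>C[N:4]1[CH2:9][CH:6]=[C:2](c2cccc(F)c2)[N:5]1C(=O)C(F)(F)F`

`C[N+:4](=[CH2:9])[N-:5]C(=O)C(F)(F)F.N#CC[C:2]#[CH:6]>>C[N:4]1[CH2:9][CH:6]=[C:2](CC#N)[N:5]1C(=O)C(F)(F)F`

One class holds both reactions shown: taken from left to right as drawn, either one is a 1,3-dipolar cycloaddition of an azomethine imine to an alkyne.

The same azomethine imine stands on the left-hand side of both reactions: N4 carries a methyl group, a double bond to the methylene carbon C9 and a formal positive charge, while N5 carries a trifluoroacetyl group and a formal negative charge. Beside it stands a terminal alkyne, in which C6 bears a hydrogen atom and C2 bears the group that varies. The right-hand side of each reaction holds a single molecule with no formal charges. That molecule contains a five-membered ring. The ring atoms run N4, C9, C6, C2, N5 and back to N4. Two bonds are new on the right-hand side of both reactions: C9-C6 forms, and N5-C2 forms. No atom pair loses its bond entirely: C9-N4 drops to a single bond, and C6-C2 drops to a double bond. The one changed group stands directly on C2, an atom whose bonds change, on both sides of each reaction: on the alkyne carbon at the left and on the ring carbon at the right. In the 3-fluorophenyl member, a benzene ring is attached to C2, and its fluorine stands meta to that attachment. In the cyanomethyl member, a methylene carbon is attached to C2, and that methylene carbon carries the cyano group.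

Either member's reaction energy is a difference between the separate, relaxed molecules of the two sides: right-hand side less left-hand side; two reaction energies within 1.0 kcal/mol of each other are too close to call; otherwise the more negative one is named as the lower; the level B3LYP-D3(BJ)/def2-SVP and the gas phase are common to the four reaction energies; neither kind of energy has structures of its own: structures and harmonic frequencies are those of B3LYP-D3(BJ)/def2-SVP; free energy is meant at 298.15 K, with each molecule as an ideal gas at 1 atm; two molecules end as one in both reactions: translation and rotation are given up for vibration, a loss of entropy that the free energy counts and the electronic energy does not. The reaction energies in electronic energy are -59.7 kcal/mol (the 3-fluorophenyl member) and -63.9 kcal/mol (the cyanomethyl member): the cyanomethyl member is lower in reaction energy by 4.2 kcal/mol. For the reaction energy in free energy the calculation returns -40.8 kcal/mol for the 3-fluorophenyl member and -45.0 kcal/mol for the cyanomethyl member, so that the cyanomethyl member lies 4.2 kcal/mol lower. On paper, the cyanomethyl member's reaction forwards and the 3-fluorophenyl member's backwards add up to an exchange, whose energy is the cyanomethyl member's reaction energy less the 3-fluorophenyl member's. The 3-fluorophenyl member's reaction energy shifts by +18.9 kcal/mol between electronic energy and free energy; the cyanomethyl member's shifts by +18.9 kcal/mol; the difference is -4.2 kcal/mol both times: unchanged to the tenth. In this class, where 263 pairs of 257 reactions are counted, signs aside, the median is 18.0 kcal/mol for a reaction energy's shift and 0.5 kcal/mol for a difference's change, and 1.0 kcal/mol bounds the change in eight pairs out of ten; a lower member is named in electronic energy in 197 pairs; in free energy that member stays lower in 194, gives way in none, and the call is too close in 3; the pairs counted for the class include this pair. On a further pair from this class, no correction is applied: the difference in electronic energy is taken over in free energy, and eight times out of ten that misses by 1.0 kcal/mol or less; the lower member stays the lower in 194 of 197 pairs that can be ranked; for a single reaction energy the median shift is 18.0 kcal/mol: at least twice a difference's 0.5 kcal/mol; what is measured is the change of the kind of energy, not the error of the harmonic treatment. In this pair the difference is the same to the tenth at both settings, within the rule's 1.0 kcal/mol; the cyanomethyl member stays the lower member, in electronic energy and in free energy.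

How often such an estimate holds was counted on some computed cases of the class; for further cases it may hold less often.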